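`FC(F)(F)[C:5]#[N+:2][O-:9].C/[N:3]=[CH:7]/CC(F)(F)F`

Two bonds have to be made, C5-N3 and O9-C7, and the drawing marks none as broken outright: `FC(F)(F)[C:5]#[N+:2][O-:9].C/[N:3]=[CH:7]/CC(F)(F)F>>C[N:3]1[C:5](C(F)(F)F)=[N:2][O:9][C@H:7]1CC(F)(F)F`. As drawn, from left to right, this step is a 1,3-dipolar cycloaddition of a nitrile oxide to an imine. The nitrile oxide `[O-:9][N+:2]#[C:5]C(F)(F)F` has a three-atom unit, C5, N2 and O9, with a triple bond between C5 and N2, a formal positive charge on N2 and a formal negative charge on O9. Its one substituent, a trifluoromethyl group, stands on C5. The imine `C/[N:3]=[CH:7]/CC(F)(F)F` has its double bond between N3 and C7. N3 bears a methyl group, and C7 bears one hydrogen and a methylene that ends in a trifluoromethyl group. The methyl group and that methylene are drawn trans across the double bond. In the new bonds, the carbon end of the nitrile oxide joins the imine nitrogen, and the oxygen end joins the imine carbon. C5-N2 drops to a double bond, and N3-C7 drops to a single bond. The product `C[N:3]1[C:5](C(F)(F)F)=[N:2][O:9][C@H:7]1CC(F)(F)F` is a five-membered ring, running N3, C5, N2, O9, C7 and back to N3, with no formal charge on any atom. N3 has three single bonds, to the methyl carbon, C5 and C7. C7 has four single bonds, to O9, N3, hydrogen and the methylene, and it is a stereocentre, drawn with one configuration. No structure was relaxed in a solvent model: each such model acts on the gas-phase geometries as they are; barriers are told in electronic energy, at B3LYP-D3(BJ)/def2-SVP; each barrier stands above the separated molecules. This step's barrier is 3.1 kcal/mol in the gas phase and 2.9 kcal/mol in a conductor-like polarizable continuum model of toluene: a change of -0.2 kcal/mol. Among the steps counted for the class, 73 in all, this change of medium moves the barrier by +1.1 kcal/mol in the median; +0.4 kcal/mol to +1.7 kcal/mol covers eight of ten steps; this step, itself counted, lies below that span. Turning to a further step of this class, the class's rule gives that step's barrier in the conductor-like model of toluene as the one in the gas phase plus 1.1 kcal/mol, plus or minus 0.7 kcal/mol (so far does the span reach from its median); such a margin leaves the continuum model's own error aside; at 0.7 kcal/mol the margin is over half of the median's 1.1 kcal/mol: the rule says which way the barrier shifts rather than how far. This step's barrier by the rule is 3.1 kcal/mol plus 1.1 kcal/mol, which is 4.2 kcal/mol; the barrier computed in the conductor-like model of toluene is 2.9 kcal/mol; the gap, 1.3 kcal/mol, lies outside the margin; the barrier in the gas phase, left as it is, lies 0.2 kcal/mol from the value computed in the conductor-like model of toluene: nearer than the rule's estimate.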